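A: In `CC[S@H+:2][Si-:9](c1ccncc1)c1ccncc1>>CC[S:2][SiH:9](c1ccncc1)c1ccncc1`, Si9-H2 forms and S2-H2 breaks. The step drawn here, read from left to right, is a shift of a hydrogen from sulfur to silicon in the Lewis adduct of a silylene with a single thiol molecule, the second half of the insertion into the S-H bond, computed in the gas phase.

B: Which groups sit on the reacting atoms, and what does the drawing say about their charges?

A: An ethyl group sits on S2. Si9 carries two pyridine rings, each bound through the ring carbon opposite the nitrogen. The left side of the drawing puts a formal plus on S2 and a formal minus on Si9, and the right side carries neither. S2 and Si9 are joined on both sides, and H2 passes from one to the other.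

B: The hydrogen moves between two neighbouring atoms, then. What are the two bond lengths along the way?

A: The calculation starts from S2-H2 at 1.36 Å at the reactant end of the path. The saddle point has 1.68 Å for Si9-H2 and 1.60 Å for S2-H2 at the transition state. The optimised structure at the far end has Si9-H2 at 1.49 Å at the product end of the path.

B: How far has each bond come at the saddle point? Does one of them run ahead of the other?

A: Bond orders are Wiberg bond orders in the IAO basis and charges are IAO charges, at B3LYP-D3(BJ)/def2-SVP. The saddle point has Si9-H2 with a bond order of 0.50 at the transition state, beside S2-H2 with a bond order of 0.46. Si9-H2 stands at 56% of its change in bond order, and S2-H2 stands at 55% of its change in bond order. Si9-H2 and S2-H2 are about equally far along at the transition state.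

B: And the link between the two heavy atoms, drawn as a single bond on both sides?

A: The same structure holds Si9-S2 with a bond order of 0.72 at the transition state.

B: Where does this point lie between reactant and product, and does anything interrupt the path?

A: The saddle point is central, and the path runs in one stage.

B: The formal charges are gone by the end of the step. Which atom gives up electrons, which one takes them, and what about the hydrogen in transit?

A: Silicon shows a charge of 0.27 e on Si9 at the reactant end of the path, and then a charge of 0.47 e on Si9 at the transition state. Sulfur shows a charge of 0.18 e on S2 at the reactant end of the path, and then a charge of -0.04 e on S2 at the transition state. The migrating hydrogen shows a charge of 0.10 e on H2 at the reactant end of the path, and then a charge of 0.06 e on H2 at the transition state.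

B: Now the energies. How high is the climb to the saddle point?

A: Here the level is ωB97M-V/def2-TZVP//B3LYP-D3(BJ)/def2-SVP in the gas phase, energies are told in electronic energy and a barrier is measured from the reactant at its lowest located minimum, save where something else is named. The calculation gives a barrier of 17.1 kcal/mol in electronic energy above the reactant at its lowest located minimum at ωB97M-V/def2-TZVP//B3LYP-D3(BJ)/def2-SVP in the gas phase.

B: And where does the step end?

A: It closes with a -47.8 kcal/mol reaction energy in electronic energy between the reactant and the product, each at its lowest located minimum at ωB97M-V/def2-TZVP//B3LYP-D3(BJ)/def2-SVP in the gas phase.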